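The forecaster could see the structures and the bonds that change, and it could see no number of the calculation. The step as drawn runs `C[S@@:3](=[O:5])[C:2](C)(C)[CH2:9]CC(F)F>>C[S:3][OH:5].C[C:2](C)=[CH:9]CC(F)F`.

As drawn, from left to right, this step is a sulfoxide syn elimination.

What can anyone read from that drawing? S3 carries a methyl group and O5. C2 carries two methyl groups and is bonded to both S3 and C9. C9 carries H9 and a chain that ends in two fluorines. Three drawn changes have to happen: H9-C9 breaks, H9-O5 forms and C2-S3 breaks. The sulfur fragment leaves as `CSO`, with S3-O5 dropping to a single bond, and C9-C2 rises to a double bond in `CC(C)=CCC(F)F`.

From there on, everything rests on inference. The forecaster pictured a single ring-shaped transition state with all of these atoms moving at once. It reasoned that the barrier should depend mainly on how easily the carbon-sulfur bond loosens and how well the forming alkene is stabilized. It reasoned that the two methyl groups on C2 should weaken that bond and stabilize the new double bond. The forecaster judged that the fluorines should help the oxygen take H9 only slightly. It expected a barrier lowered by these groups. It expected C2-S3 to be well stretched at the transition state and H9 to stand about midway between C9 and O5. The forecaster reasoned that bond breaking and bond making should be spread evenly. It concluded that the transition state should be central.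

What has to be fixed before any height can be weighed? The terms of the comparison: what follows is free energy (harmonic, 1 M) at ωB97M-V/def2-TZVP on geometries from B3LYP-D3(BJ)/def2-SVP in the gas phase, with each barrier counted from the reactant at its lowest located minimum, wherever nothing else is named.

How high is the climb, then? The calculation gives a 28.9 kcal/mol barrier above the reactant at its lowest located minimum, in free energy (harmonic, 1 M) at ωB97M-V/def2-TZVP//B3LYP-D3(BJ)/def2-SVP in the gas phase.

The blind forecast of 28.0 kcal/mol for the barrier in free energy (harmonic, 1 M) above the reactant at its lowest located minimum at ωB97M-V/def2-TZVP//B3LYP-D3(BJ)/def2-SVP in the gas phase proved 0.9 kcal/mol too low, which counts as a hit.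

And how do the two ends of the step compare? Computed, the step carries a reaction energy that comes to 1.7 kcal/mol between the separate, relaxed molecules of the two sides, in free energy (harmonic, 1 M) at ωB97M-V/def2-TZVP//B3LYP-D3(BJ)/def2-SVP in the gas phase.

Next comes the geometry, beginning with the bond to sulfur. The path starts with C2-S3 measuring 1.91 Å at the reactant end of the path, and the transition state has C2-S3 measuring 2.51 Å at the transition state.

The forecast of 2.30 Å for C2-S3 proved 0.21 Å too short.

What of the bond that receives the hydrogen? The optimised structure has H9-O5 measuring 1.30 Å.

The forecast of 1.35 Å for H9-O5 proved 0.05 Å too long, which counts as a hit.

The bond that gives up the hydrogen still needs checking, and the path carries H9-C9 measuring 1.10 Å at the reactant end of the path, then H9-C9 measuring 1.31 Å at the transition state. One dihedral tells how H9 and S3 stand to each other, and here the calculation has an angle H9-C9-C2-S3 of -10° at the transition state.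

By bond order is meant the Wiberg bond order in the IAO basis, by charge the IAO charge, at B3LYP-D3(BJ)/def2-SVP.

Which values belong to the three drawn changes? The transition state has H9-O5 with a bond order of 0.39 at the transition state, H9-C9 with a bond order of 0.50 and C2-S3 with a bond order of 0.35. The carbon-carbon bond of the coming alkene appears as C9-C2 with a bond order of 1.31.

Has charge moved on the two atoms of the sulfur-oxygen unit? The reactant end has S3 with a charge of 0.99 e at the reactant end of the path, and the transition state has S3 with a charge of 0.58 e at the transition state. For the oxygen, the reactant end has O5 with a charge of -0.88 e at the reactant end of the path, and the transition state has O5 with a charge of -0.71 e at the transition state.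

The hydrogen transfer can now be examined as a pair of bonds. Along the path H9-C9 and H9-O5 change together. H9-C9 and H9-O5 are about equally far along at the transition state.

Does the path hold any intermediate stage? Along the path the bonds change in one stage.

How far has each change come at the top? H9-O5 stands at 47% of its change in bond order at the transition state. H9-C9 stands at 49% of its change in bond order. C2-S3 stands at 56% of its change in bond order.

One last figure gathers these. The three forming and breaking bonds have made 51% of their change in bond order on average.

The blind forecast that the transition state would be central holds: this is a central transition state.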